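The forecaster saw no number of the calculation. Its whole material was the drawing of the step, the list of changing bonds, the level and the medium. The drawn step is `O=[C:7]([CH:1]=[N+:6]=[N-:2])[CH2:5]CCc1ccccc1>>[N:2]#[N:6].O=[C:7]=[CH:1][CH2:5]CCc1ccccc1`. The step drawn here, read from left to right, is a Wolff rearrangement.

On the left, C1 bears one hydrogen and the diazo unit, with N6 attached to C1 and N2 at the end of the unit. C7 is the carbonyl carbon, joined to oxygen, to C1 and to C5. C5 opens a chain of three methylene carbons that ends at the phenyl ring. On the right, C5 is joined to C1, C7 stands between oxygen and C1 as the central carbon of a ketene, and N2 and N6 have departed as dinitrogen. Two bonds break, C5-C7 and C1-N6, and C5-C1 forms. C7-C1 rises to a double bond, and N6-N2 rises to a triple bond.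

The forecaster reasoned that removing nitrogen should cost real energy because the carbonyl would stabilise the diazo group by conjugation. It reasoned that C5 should capture the incipient carbene-like centre at C1 at once, and that the strongly favoured products should pull the barrier down. A primary alkyl group like C5 was thought to be a moderate migrator. The forecaster inferred one value for the barrier from these terms. At the transition state, C1-N6 should be strongly stretched. C5-C7 should be only slightly longer than a normal single bond. The new C5-C1 contact should still be long, with C5 expected to bridge the C1-C7 edge. The forecaster guessed a distance for C5-C1 and for C5-C7. It reasoned that nitrogen departure would lead the skeletal change. The forecaster judged the transition state to be early on this picture.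

How high is the pass between the diazoketone and the products? Barriers are counted from the minimum at the reactant end of the path; unless something else is named they are given in electronic energy, in the gas phase, at ωB97M-V/def2-TZVP//B3LYP-D3(BJ)/def2-SVP. With the saddle point and the minima on both sides kept as optimised at B3LYP-D3(BJ)/def2-SVP, the barrier in electronic energy above the minimum at the reactant end of the path in the gas phase comes to 43.6 kcal/mol at B3LYP-D3(BJ)/def2-SVP, 40.0 kcal/mol at B3LYP/6-31G(d), 36.3 kcal/mol at M06-2X/6-311+G(d,p), 42.9 kcal/mol at PBE0-D3(BJ)/def2-TZVP and 33.2 kcal/mol at ωB97M-V/def2-TZVP. The blind forecast of 27.0 kcal/mol for the barrier in electronic energy above the minimum at the reactant end of the path at ωB97M-V/def2-TZVP//B3LYP-D3(BJ)/def2-SVP in the gas phase came out 6.2 kcal/mol too low. The step as a whole comes with a -30.8 kcal/mol reaction energy in electronic energy between the minima at the two ends of the path at ωB97M-V/def2-TZVP//B3LYP-D3(BJ)/def2-SVP in the gas phase. A continuum medium is the next question. Going from the gas phase to the SMD (solvation model based on density) continuum model of acetonitrile at B3LYP-D3(BJ)/def2-SVP, in electronic energy, moves the barrier, counted from the reactant at its lowest located minimum, by 0.2 kcal/mol, which counts as about the same. Going from the gas phase to the SMD (solvation model based on density) continuum model of toluene at B3LYP-D3(BJ)/def2-SVP, in electronic energy, moves the barrier, counted from the reactant at its lowest located minimum, by 0.8 kcal/mol, which counts as about the same.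

The geometry of the pass comes next, and the optimised saddle point has a single imaginary frequency of 250i cm-1. The new bond reaches C5-C1 at 1.52 Å at the product end of the path, and the saddle structure has C5-C1 at 2.24 Å at the transition state. The forecast of 2.15 Å for C5-C1 came out 0.09 Å too short, which counts as a hit. The migrating carbon starts from C5-C7 at 1.53 Å at the reactant end of the path, and the saddle structure has C5-C7 at 1.60 Å at the transition state. The forecast of 1.62 Å for C5-C7 came out 0.02 Å too long, which counts as a hit. The leaving nitrogen starts from C1-N6 at 1.31 Å at the reactant end of the path, and the saddle structure has C1-N6 at 2.25 Å at the transition state.

The motion across the saddle is the next item. Of the stretching of the three forming and breaking bonds in the imaginary mode, C1-N6 makes up 72%. Of the stretching of the three forming and breaking bonds in the imaginary mode, C5-C1 makes up 24%. Of the stretching of the three forming and breaking bonds in the imaginary mode, C5-C7 makes up 4%.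

Bonding in the same structure needs a scale: the charges are IAO charges and the bond orders are of Wiberg's kind, in the IAO basis, at B3LYP-D3(BJ)/def2-SVP. The structure carries C5-C1 with a bond order of 0.17 at the transition state, C5-C7 with a bond order of 0.80 and C1-N6 with a bond order of 0.18. Beside these stand C7-C1 with a bond order of 1.37 and N6-N2 with a bond order of 2.97. On the leaving nitrogen, the path opens with 0.26 e on N6 at the reactant end of the path and reaches 0.05 e on N6 at the transition state. At the carbon that gives it up, the path opens with -0.28 e on C1 at the reactant end of the path and reaches -0.21 e on C1 at the transition state.

How far has each bond come? C5-C1 has made 17% of its change in bond order. C5-C7 has made 17% of its change in bond order. C1-N6 has made 86% of its change in bond order. Along the path the bonds change in one stage. On average the three forming and breaking bonds stand at 40% of their change in bond order at the transition state, with a synchronicity of 0.42 at the transition state. The blind forecast that the transition state would be early does not hold: the saddle point is central.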